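Which bonds change in the step `C[C:2]([CH3:7])=[CH:9][N-:5][N+:1]#[C:4]C(F)F>>C[C:2](=[CH2:7])/[CH:9]=[N:5]\[N:1]=[CH:4]\C(F)F`, how far have they come at the transition state, and how high is its barrier?

H7-C4 has to form and H7-C7 has to break. As drawn, from left to right, this step is a [1,6] shift of hydrogen from a methyl group, cis to the dipole on the far carbon of the vinyl group, to the nitrile carbon of an N-vinyl nitrile imine, giving an azine. This shift is one of two rival steps of this nitrile imine, and this calculation does not show it to beat the other, ring closure to a 4H-pyrazole.

H7 starts on C7, a methyl carbon attached to C2. C2 also holds a second methyl group and a double bond to C9. C9 is joined to N5, N5 is joined to N1, and N1 is joined to C4 by a triple bond. C4 carries the difluoromethyl group. Beside the shift of H7, the drawn structures require four further changes: C7-C2 rises to a double bond, C2-C9 drops to a single bond, C9-N5 rises to a double bond, and N1-C4 drops from a triple to a double bond.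

What lengths bracket the shift? The calculation has H7-C7 at 1.10 Å at the reactant end of the path and H7-C4 at 1.10 Å at the product end of the path. How long are the two bonds at the saddle point? The optimised structure has 1.38 Å for H7-C4 and 1.33 Å for H7-C7 at the transition state, and it shows a single imaginary frequency of 1223i cm-1. How do the two bonds share that motion? Of the stretching of the two forming and breaking bonds in the imaginary mode, H7-C4 makes up 50%.

Which of the two bonds has come further? Charges are IAO charges and bond orders are Wiberg bond orders in the IAO basis, at B3LYP-D3(BJ)/def2-SVP. H7-C4 has covered 46% of the way to its product bond order at the transition state, and H7-C7 has covered 47% of the way to its product bond order. At the transition state, H7-C7 and H7-C4 are about equally far along, and the pair shows a synchronicity of 0.98 at the transition state. What has happened along the chain of heavy atoms? That structure has C7-C2 with a bond order of 1.27 at the transition state, C2-C9 with a bond order of 1.49 and C9-N5 with a bond order of 1.32. Where does this point lie between reactant and product? The transition state is central, and the path has a single stage.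

What charge does H7 bear on the way, and what happens on the carbon it leaves and the carbon it reaches? H7 has a charge of 0.14 e on H7 at the reactant end of the path and a charge of 0.13 e on H7 at the transition state. C7 shows a charge of -0.40 e on C7 at the reactant end of the path and a charge of -0.34 e on C7 at the transition state. C4 shows a charge of -0.11 e on C4 at the reactant end of the path and a charge of -0.05 e on C4 at the transition state.

Now the energies. What follows is electronic energy at ωB97M-V/def2-TZVP on geometries from B3LYP-D3(BJ)/def2-SVP in the gas phase, with each barrier counted from the minimum at the reactant end of the path, wherever nothing else is named. How high is the climb? The calculation gives a 23.0 kcal/mol barrier in electronic energy above the minimum at the reactant end of the path at ωB97M-V/def2-TZVP//B3LYP-D3(BJ)/def2-SVP in the gas phase. Where does the step end? It closes with a reaction energy that comes to -29.9 kcal/mol in electronic energy between the minima at the two ends of the path at ωB97M-V/def2-TZVP//B3LYP-D3(BJ)/def2-SVP in the gas phase.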